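I start with what is drawn. One partner is `C=C(O)O`, with labels `O[C:6](O)=[CH2:4]`. C6 carries two hydroxyl groups and is joined by a double bond to C4, a plain methylene end. The other partner is propane, `C[CH2:5][CH3:8]`. C5 is the middle carbon, with a methyl group on one side and C8 on the other. C8 is a methyl carbon. H5 sits on C5, H8 sits on C8.

Now the bonds. H5-C6 forms. H8-C4 forms. C5-H5 breaks. C8-H8 breaks. In the drawn products C5-C8 rises to a double bond, which gives `[CH2:8]=[CH:5]C`. C6-C4 drops to a single bond, which gives `[CH3:4][CH:6](O)O`. I count the reacting atoms round: C5, H5, C6, C4, H8, C8. At the transition state they form a ring of six atoms.

What would one expect from the structures alone? The forecaster reasoned that the hydrogen on the secondary carbon should be the weaker held and should give way before the primary one. It reasoned that the two hydroxyl groups should make C6 the natural receiver of a hydride-like H5, so that H5-C6 would change before C8-H8. The forecaster expected all of this to run in a single passage, with no intermediate on the way. The forecaster argued that stretching two carbon-hydrogen bonds at once and distorting the alkene should be costly. It thought that the hydroxyl groups and the secondary donor should take something off that cost, and it guessed its barrier accordingly. The forecaster judged the two sides to be roughly balanced in energy, so that the transition state would be central.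

I commit to the conventions, then I walk the path. For the energies, what follows is electronic energy at B3LYP-D3(BJ)/def2-SVP in the gas phase wherever nothing else is named, with each barrier counted from the complex of the two partners. For the bonds, the bond orders are of Wiberg's kind, in the IAO basis.

I stop on the reactant side and look at the two hydrogens, each between its old carbon and its new one. 25% into the stretch of the path in which the bonds change, the electronic energy at B3LYP-D3(BJ)/def2-SVP in the gas phase stands at 40.2 kcal/mol above the complex of the two partners; H5-C6 is 1.65 Å long (bond order 0.12), H8-C4 is 1.70 Å long (0.13), C5-H5 is 1.12 Å long (0.82), C8-H8 is 1.12 Å long (0.83).

Where is the top of the path? In the calculation, the transition state comes at 45% of the stretch of the path in which the bonds change. The climb comes out as a 56.7 kcal/mol barrier in electronic energy above the complex of the two partners at B3LYP-D3(BJ)/def2-SVP in the gas phase. A single-point energy on the same geometry yields a 62.5 kcal/mol barrier in electronic energy above the complex of the two partners at ωB97M-V/def2-TZVP//B3LYP-D3(BJ)/def2-SVP in the gas phase. On the height, the blind forecast of 41.0 kcal/mol for the barrier in electronic energy above the complex of the two partners at B3LYP-D3(BJ)/def2-SVP in the gas phase lies 15.7 kcal/mol under the calculated value.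

And the place of that top among the bond changes? The blind forecast that the transition state would be central holds: judged by how far the bond changes have come, the transition state is central.

Next I step just past the top and look at the same four bonds again. 51% into the stretch of the path in which the bonds change, the electronic energy at B3LYP-D3(BJ)/def2-SVP in the gas phase stands at 54.0 kcal/mol above the complex of the two partners; H5-C6 is 1.28 Å long (bond order 0.57), H8-C4 is 1.27 Å long (0.64), C5-H5 is 1.42 Å long (0.36), C8-H8 is 1.51 Å long (0.31). The guess that the secondary C5-H5 would give way before the primary C8-H8 does not hold here: C8-H8 is the further broken.

How do the two new bonds to hydrogen move relative to each other? The computed path has an answer: along the path H8-C4 and H5-C6 change together. As to the course of the path as a whole, the blind forecast that the path would run in one stage holds: along the path the bonds change in one stage.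

That leaves the sequence of the hydrogen transfers. The forecast that H5-C6 would change before C8-H8 along the path has the numbers leaning against it: the bond orders put C8-H8 ahead, though not by enough on every measure for a firm call.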